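Which bonds have to be made and broken in `CC=[C:2]=[O:6].CC[C:5](C)=[C:9]=O>>C/C=[C:2]1\[O:6][C:9](=O)[C@@:5]1(C)CC`?

C5-C2 and C9-O6 are the two bonds to make, and neither exists on the left. C5-C9 drops to a single bond, and C2-O6 drops to a single bond as well; no bond is lost entirely. The step drawn here, read from left to right, is a [2+2] cycloaddition of two ketenes to a 4-alkylidene beta-lactone (the diketene type).

Take the molecules one at a time. On the left stands `CC=[C:2]=[O:6]`, methylketene, whose central ketene carbon is C2 and whose oxygen is O6. Beside it stands `CC[C:5](C)=[C:9]=O`, ethylmethylketene, where C5 is the ketene's substituted end, bearing a methyl and an ethyl group, and C9 is its central carbon, with an oxygen of its own.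

On the right stands one molecule, `C/C=[C:2]1\[O:6][C:9](=O)[C@@:5]1(C)CC`, and it holds a four-membered ring. C2 is now a ring atom with an ethylidene group outside the ring, and that group's double bond is drawn with a defined geometry. C5 still carries its methyl and ethyl groups, and it is now a stereocentre, drawn in one configuration. O6 is the ring oxygen of the lactone, and C9 is its carbonyl carbon, still holding the oxygen it brought from its ketene.

A reaction energy here is the product side's energy less the reactant side's, taken between the separate, relaxed molecules of the two sides; in this class two molecules become one; geometries, harmonic frequencies and energies are all computed at B3LYP-D3(BJ)/def2-SVP in the gas phase. This step's reaction energy is -34.7 kcal/mol in electronic energy and -30.6 kcal/mol with zero-point energy: a correction of +4.1 kcal/mol. Zero-point energy is what vibrations hold even at absolute zero; one molecule made from two has more vibrations than the two had together. Class aside, over 22,029 computed steps in which two molecules become one, none larger than 28 non-hydrogen atoms, the corrections have their median at +4.5 kcal/mol; +3.4 kcal/mol to +5.6 kcal/mol holds four in five; without a class to go by, the estimate is the electronic reaction energy plus 4.5 kcal/mol, give or take 1.1 kcal/mol. That margin comes from the classes counted, most of them cycloadditions, and holds less often outside them. +4.1 kcal/mol is the median correction of 134 counted steps of this one class; four in five of them lie from +3.8 kcal/mol to +4.7 kcal/mol; the step told here stands inside that range. On a further step of the class the estimate of the reaction energy with zero-point energy is its electronic reaction energy plus 4.1 kcal/mol, give or take 0.6 kcal/mol, as far as that range reaches from the median; it is the correction's spread that the margin measures: how accurate the reaction energy is at this level is another matter. This step by the coarser rule: -30.2 kcal/mol, against -30.6 kcal/mol from the calculation, a gap of 0.4 kcal/mol, inside that rule's margin of 1.1 kcal/mol. The class's rule on this step: -34.7 kcal/mol plus 4.1 kcal/mol gives -30.6 kcal/mol, which is the computed value to the tenth; on this step the class's rule is the closer of the two.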